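`C[C:1]#[N+:9][N-:6][CH:3]=[O:7]`

Reading the drawing at the reacting atoms: C1 carries a methyl group and is triple-bonded to N9, while C3 is a formyl carbon, with one hydrogen and a double bond to O7, attached to N6. The step as drawn: `C[C:1]#[N+:9][N-:6][CH:3]=[O:7]>>C[c:1]1[n:9][n:6][cH:3][o:7]1`. As drawn, from left to right, this step is a ring closure of an N-acyl nitrile imine to a 1,3,4-oxadiazole. Left side: an open chain with a formal plus charge on N9 and a formal minus charge on N6. Right side: a five-membered ring that carries neither formal charge. In that ring C1 bears the methyl group between O7 and N9, and C3 bears the hydrogen between O7 and N6. One new bond forms, C1-O7, which closes the ring, and no bond breaks. C3-O7 drops to a single bond. N6-C3 rises to a double bond. C1-N9 is a triple bond on the left and a double bond in the ring on the right. One set of geometries, optimised at B3LYP-D3(BJ)/def2-SVP, serves both levels; by reaction energy is meant the difference between the reactant and the product, each at its lowest located minimum; the energies are electronic, in the gas phase. For this step the calculation gives a reaction energy of -37.1 kcal/mol at M06-2X/def2-TZVP and of -40.3 kcal/mol at ωB97M-V/def2-TZVP; the shift is -3.2 kcal/mol. For this class (134 counted steps), the shift has its median at -3.3 kcal/mol; -3.6 kcal/mol to -3.1 kcal/mol holds eight of ten; among those counted, this step lies inside that span. As to a further step of the class, its reaction energy at M06-2X/def2-TZVP less 3.3 kcal/mol stands for the one at ωB97M-V/def2-TZVP, give or take 0.3 kcal/mol (how far the span above reaches from its median); the margin is on the shift between the two levels alone, not on how accurate either level is. On this step: -37.1 kcal/mol less 3.3 kcal/mol gives -40.4 kcal/mol; the value computed at ωB97M-V/def2-TZVP is -40.3 kcal/mol, a gap of 0.1 kcal/mol, inside the margin.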